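The bonds that have to break are read from the labelled reaction, `C[C@@:6]1(Oc2ccccc2)[CH2:4][C:8](=O)[CH2:2]1>>C[C:6](Oc1ccccc1)=[CH2:2].O=[C:8]=[CH2:4]`: they are C4-C6 and C2-C8. The step drawn here, read from left to right, is a [2+2] cycloreversion of a cyclobutanone to a ketene and an alkene. The reactant is a four-membered ring of carbon atoms in which the carbonyl carbon C8 is bonded to the two methylene carbons C2 and C4, and C6, across the ring from C8, is bonded to both of them as well. C6 carries a methyl group and a phenoxy group, attached through its oxygen, and bears no hydrogen. Breaking C4-C6 separates C4 from the substituted carbon, and breaking C2-C8 separates C2 from the carbonyl carbon. Two separate molecules result. One is the ketene `[CH2:4]=[C:8]=O`, in which C4-C8 rises to a double bond; C8 is its carbonyl carbon and C4 its methylene end. The other is the alkene `[CH2:2]=[C:6](C)Oc1ccccc1`, in which C6-C2 rises to a double bond; C6 is the end with both substituents and C2 the methylene end. Each barrier stands above the reactant at its lowest located minimum; barriers are told in electronic energy, at B3LYP-D3(BJ)/def2-SVP; the geometries are those optimised in the gas phase, and a solvent model enters by single-point energies on them. In a conductor-like polarizable continuum model of acetonitrile this step's barrier is 37.3 kcal/mol; in the SMD (solvation model based on density) continuum model of acetonitrile it is 38.6 kcal/mol: a change of +1.3 kcal/mol. Taking the 53 counted steps of the class together, the median of the shifts is +1.1 kcal/mol, and +0.8 kcal/mol to +1.4 kcal/mol is the span of eight in ten; this step, itself counted, lies within that span. Where a further step of this class comes in, add 1.1 kcal/mol to the value in the conductor-like model of acetonitrile, and the result estimates that step's barrier in the SMD model of acetonitrile, in most cases within 0.3 kcal/mol (so far does the span reach from its median); the margin is on the shift alone, not on how true either model is. This step's barrier by the rule is 37.3 kcal/mol plus 1.1 kcal/mol, which is 38.4 kcal/mol; computed in the SMD model of acetonitrile, the barrier is 38.6 kcal/mol, a distance of 0.2 kcal/mol, inside the margin; had nothing been added, 1.3 kcal/mol would lie between the two.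

How often such an estimate holds was counted on some computed cases of the class; for further cases it may hold less often.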